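The bonds to be made in `C[Si](C)(C)[N:6]=[N+:7]=[N-:1].Brc1ccc([C:3]#[CH:2])cc1>>C[Si](C)(C)[n:6]1[n:7][n:1][c:3](-c2ccc(Br)cc2)[cH:2]1` are N6-C2 and N1-C3, and no pair of atoms bonded on the left comes apart on the right. As drawn, from left to right, this step is a 1,3-dipolar cycloaddition of an azide to an alkyne. The azide is an unbranched chain of three nitrogen atoms. N6 carries the trimethylsilyl group through a nitrogen-silicon bond, N7 stands in the middle with a formal positive charge, and N1 is the free end of the chain with a formal negative charge; as drawn, a double bond joins N6 to N7 and another joins N7 to N1. The alkyne is a terminal one: C2 carries a hydrogen, C3 carries the para-bromophenyl group, and a triple bond joins the two carbons. The new bonds pair the ends of the two molecules in one particular sense, as drawn: N6, with its silyl group, binds the hydrogen-bearing C2, and the free end N1 binds the aryl-bearing C3. At the saddle point the reacting atoms form a ring of five atoms. The product holds a new five-membered ring of three adjacent nitrogen atoms and two carbon atoms, a triazole, with the silyl group on a ring nitrogen and with the aryl group and the hydrogen on the two ring carbons; the formal charges of the azide are gone. Both barriers are electronic energies in the gas phase, counted from the complex of the two partners, on geometries from B3LYP-D3(BJ)/def2-SVP. The barrier of this step: 29.0 kcal/mol at M06-2X/def2-TZVP; 27.1 kcal/mol at ωB97M-V/def2-TZVP; the move, -1.9 kcal/mol. In its class 93 steps are computed alike, median move -2.4 kcal/mol; eight of ten moves range from -2.8 kcal/mol to -1.9 kcal/mol: this step lies at the upper edge of that span. For a next step of this class computed alike, add the class's median to its barrier at M06-2X/def2-TZVP and allow 0.5 kcal/mol either way for the barrier at ωB97M-V/def2-TZVP: no fewer than eight of ten counted steps lay within the allowance. With no median added, this step's two barriers, 29.0 kcal/mol and 27.1 kcal/mol, are 1.9 kcal/mol apart; the sum with the median, 26.6 kcal/mol, is 0.5 kcal/mol off, within the allowance. This step is one of the 93 steps counted.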